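I start from the drawing: `[CH:1]#[N+:6][S-:8].Fc1ccc([CH:7]=[O:9])cc1>>Fc1ccc([C@H:7]2[S:8][N:6]=[CH:1][O:9]2)cc1`. Two bonds have to be made, C1-O9 and S8-C7. O9-C7 drops to a single bond. C1-N6 is drawn triple on the left and double on the right. The sulfur stays attached to N6. The fluorinated benzene ring stays on C7. The new ring closes through C7, S8, N6, C1 and O9.

The step drawn here, read from left to right, is a 1,3-dipolar cycloaddition of a nitrile sulfide to a carbonyl group.

I have one saddle point in front of me, and several numbers can belong to it. How high is the climb? From which starting point do I count it? What happens to the number when I keep the structures and change the level? What does a continuum medium do to it?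

I fix my convention now: unless something else is named, barriers are counted from the separated molecules and given in electronic energy, in the gas phase, at ωB97M-V/def2-TZVP//B3LYP-D3(BJ)/def2-SVP. The saddle point carries a 7.1 kcal/mol barrier at ωB97M-V/def2-TZVP//B3LYP-D3(BJ)/def2-SVP in the gas phase, in electronic energy, above the separated molecules.

Now the zero. The two partners can also meet and sit as a complex. That complex is a starting point of its own. I take it as my zero and write down a 12.8 kcal/mol barrier at ωB97M-V/def2-TZVP//B3LYP-D3(BJ)/def2-SVP in the gas phase, in electronic energy, above the complex of the two partners. I want the gap between the two zeros as well. Counted from the complex of the two partners the barrier in electronic energy at B3LYP-D3(BJ)/def2-SVP in the gas phase is 6.8 kcal/mol higher than counted from the separated molecules. One caution: in a basis of this size each partner borrows the other's basis functions once the two are close, which lowers the complex and the transition state by a few kcal/mol against the separated molecules (basis-set superposition).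

I turn to the method next. The structures stay fixed, and only the energy evaluation changes. Level after level on the same structures (the saddle point and the minima on both sides, from B3LYP-D3(BJ)/def2-SVP), the barrier in electronic energy above the separated molecules in the gas phase reads 3.7 kcal/mol at B3LYP-D3(BJ)/def2-SVP, 7.5 kcal/mol at ωB97X-D/def2-SVP, 9.5 kcal/mol at ωB97X-D/def2-TZVP and 7.1 kcal/mol at ωB97M-V/def2-TZVP. I set two of these against the level of the geometry. Set against B3LYP-D3(BJ)/def2-SVP, ωB97X-D/def2-SVP//B3LYP-D3(BJ)/def2-SVP raises the barrier, counted from the separated molecules, by 3.8 kcal/mol; both barriers are in electronic energy in the gas phase. Set against B3LYP-D3(BJ)/def2-SVP, ωB97X-D/def2-TZVP//B3LYP-D3(BJ)/def2-SVP raises the barrier, counted from the separated molecules, by 5.8 kcal/mol; both barriers are in electronic energy in the gas phase.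

The medium comes last. I have two continuum treatments for each of two solvents. Going from the gas phase to a conductor-like polarizable continuum model of acetonitrile at B3LYP-D3(BJ)/def2-SVP, in electronic energy, raises the barrier, counted from the separated molecules, by 3.5 kcal/mol, and going from the gas phase to the SMD (solvation model based on density) continuum model of acetonitrile at B3LYP-D3(BJ)/def2-SVP, in electronic energy, raises the barrier, counted from the separated molecules, by 3.1 kcal/mol. For the second solvent, going from the gas phase to a conductor-like polarizable continuum model of toluene at B3LYP-D3(BJ)/def2-SVP, in electronic energy, raises the barrier, counted from the separated molecules, by 1.8 kcal/mol, and going from the gas phase to the SMD (solvation model based on density) continuum model of toluene at B3LYP-D3(BJ)/def2-SVP, in electronic energy, raises the barrier, counted from the separated molecules, by 2.1 kcal/mol.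

Where does the step lead? I have two reaction energies to write down. The calculation shows a -23.5 kcal/mol reaction energy at B3LYP-D3(BJ)/def2-SVP in the gas phase, in electronic energy, between the minima at the two ends of the path. The step carries a -32.7 kcal/mol reaction energy at ωB97M-V/def2-TZVP//B3LYP-D3(BJ)/def2-SVP in the gas phase, in electronic energy, between the minima at the two ends of the path.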